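`CC(C)C[C:6](/[CH:5]=[CH:7]\[CH:4]=[CH2:2])=[C:8]=O`

An isobutyl group sits on C6, and C6 is also the carbon of the ketene unit that carries the side chain. Its neighbour C8 holds the oxygen. The chain runs from C6 through C5, C7 and C4, each of these three bearing one hydrogen, and stops at C2, a methylene end. The reaction as drawn is `CC(C)C[C:6](/[CH:5]=[CH:7]\[CH:4]=[CH2:2])=[C:8]=O>>CC(C)C[C:6]1=[CH:5][CH:7]=[CH:4][CH2:2][C:8]1=O`.

Which bonds must change? C2 and C8 carry no bond to each other on the left and are joined on the right. C8-C2 forms. C6-C5 rises to a double bond, and C7-C4 rises to a double bond. C8-C6 drops to a single bond, C5-C7 drops to a single bond, and C4-C2 drops to a single bond. The drawn product holds a six-membered ring with a ketone group in it and keeps the isobutyl group on its ring.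

As drawn, from left to right, this step is a six-electron ring closure of a dienylketene to a cyclohexa-2,4-dienone.

How high is the climb to the saddle point of this closure? Here the level is ωB97M-V/def2-TZVP//B3LYP-D3(BJ)/def2-SVP in the gas phase and the energies are given in electronic energy, unless something else is named; a barrier is counted from the reactant at its lowest located minimum. For the closure of C8-C2, the calculation finds a barrier of 12.9 kcal/mol in electronic energy above the reactant at its lowest located minimum at ωB97M-V/def2-TZVP//B3LYP-D3(BJ)/def2-SVP in the gas phase.

From where else can that climb be counted? The path of this step has a minimum at its reactant end, and that minimum is a starting point of its own. Taken from that point, the step has a barrier of 10.0 kcal/mol in electronic energy above the minimum at the reactant end of the path at ωB97M-V/def2-TZVP//B3LYP-D3(BJ)/def2-SVP in the gas phase.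

What do other levels make of the same saddle point and the same minima? On the geometries optimised at B3LYP-D3(BJ)/def2-SVP, the saddle point's and those of the minima on both sides, the barrier in electronic energy above the reactant at its lowest located minimum in the gas phase comes to 10.4 kcal/mol at B3LYP-D3(BJ)/def2-SVP, 9.9 kcal/mol at B3LYP-D3(BJ)/6-31G(d), 10.3 kcal/mol at PBE0-D3(BJ)/def2-TZVP and 12.9 kcal/mol at ωB97M-V/def2-TZVP. Each of the two comparisons below sets one level against the level of the geometry. With the functional kept, going from B3LYP-D3(BJ)/def2-SVP to B3LYP-D3(BJ)/6-31G(d)//B3LYP-D3(BJ)/def2-SVP, in electronic energy in the gas phase, moves the barrier, counted from the reactant at its lowest located minimum, by 0.5 kcal/mol, which counts as about the same. With functional and basis set both changed, going from B3LYP-D3(BJ)/def2-SVP to PBE0-D3(BJ)/def2-TZVP//B3LYP-D3(BJ)/def2-SVP, in electronic energy in the gas phase, moves the barrier, counted from the reactant at its lowest located minimum, by 0.1 kcal/mol, which counts as about the same.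

Where does the step lead, once the ring is closed and the ketone group stands in it?

The ring closure has a reaction energy of -32.9 kcal/mol in electronic energy between the minima at the two ends of the path at B3LYP-D3(BJ)/def2-SVP in the gas phase. The step shows a reaction energy of -32.6 kcal/mol in electronic energy between the minima at the two ends of the path at ωB97M-V/def2-TZVP//B3LYP-D3(BJ)/def2-SVP in the gas phase.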